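`C1COC(/[CH:1]=[S+:2]/[O-:6])O1.CC(C)(C)[C:4]#[CH:3]`

At the saddle point the reacting atoms form a ring of five: C1, S2 and O6 from one molecule, C3 and C4 from the other. The reaction as drawn is `C1COC(/[CH:1]=[S+:2]/[O-:6])O1.CC(C)(C)[C:4]#[CH:3]>>CC(C)(C)[C:4]1=[CH:3][C@@H:1](C2OCCO2)[S:2][O:6]1`. As drawn, from left to right, this step is a 1,3-dipolar cycloaddition of a sulfine (a thiocarbonyl oxide) to an alkyne.

What is the first molecule? The sulfine `[O-:6]/[S+:2]=[CH:1]/C1OCCO1` holds a chain of three atoms: C1, S2 and O6. A double bond joins C1 and S2, and a single bond joins S2 and O6. The drawing places a positive formal charge on S2 and a negative formal charge on O6.

What sits on the carbon end of that chain? C1 carries one hydrogen and one ring substituent. That substituent is attached through its acetal carbon, which stands between two oxygen atoms. Its saturated ring holds two oxygen atoms and three carbon atoms, and it is drawn unchanged on both sides of the arrow.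

What is the second molecule? The alkyne `[CH:3]#[C:4]C(C)(C)C` has a terminal triple bond, C3-C4. C3 carries a hydrogen. C4 carries a tert-butyl group, a quaternary carbon with three methyl groups on it.

Which bonds are new? Two bonds form in the same step. C1-C3 joins the carbon end of the sulfine to the hydrogen-bearing end of the alkyne. O6-C4 joins the oxygen end of the sulfine to the end of the alkyne that bears the tert-butyl group.

What becomes of the bonds already present? C1-S2 drops to a single bond. C3-C4, a triple bond in the alkyne, is a double bond in the product. O6-S2 is drawn as a single bond on both sides of the arrow. The drawn product has no formal charge on S2 or O6.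

What does the product carry at these atoms? In `CC(C)(C)[C:4]1=[CH:3][C@@H:1](C2OCCO2)[S:2][O:6]1` one ring closes through C1, S2, O6, C4 and C3. C1 is a stereocentre bearing a hydrogen, the acetal substituent, S2 and C3. C3 retains its hydrogen, and C4 retains its tert-butyl group and is also bonded to O6. S2 is bonded to C1 and O6.

How far along the path from these reactants to this product does the saddle point stand?

Counted from the complex of the two partners, the energies are electronic, at B3LYP-D3(BJ)/def2-SVP in the gas phase; how far a bond has come is measured by the share made of its change in Wiberg bond order from end to end of the path. 16.7 kcal/mol up to the saddle point, -61.8 kcal/mol from end to end of the path. At the saddle point C1-C3 measures 2.08 Å (bond order 0.41) and O6-C4 measures 2.41 Å (bond order 0.22). There the two forming bonds have come 30% of their way on the mean; in its class, 405 steps computed alike, the median is 30% and eight of ten lie between 28% and 31%: this step lies at that median. These steps split at their median reaction energy, -57.5 kcal/mol: the more downhill half has its saddle points at a median of 29%, the other half at 30%: within a point of each other: in this class the two halves do not part; this step is of the more downhill half. Beside two other classes computed alike, from the most downhill on, each with its median reaction energy and the median of how far the bonds have come at its saddle points: this step's class, 405 steps: -57.5 kcal/mol, 30%; a Wolff rearrangement, 90 steps: -23.2 kcal/mol, 40%; a [1,5]-sigmatropic shift of a silyl group around a cyclopentadiene ring, 152 steps: +1.4 kcal/mol, 51%. A next step of this step's class has 2 points to allow for around the class's median: eight of ten or more of its steps keep within that. Oxidised sulfur needs a larger basis than def2-SVP. On the same geometries the more reliable ωB97M-V/def2-TZVP gives this step a barrier of 24.4 kcal/mol and a reaction energy of -52.9 kcal/mol. At ωB97M-V/def2-TZVP the median reaction energy for this step's class would be about -50 kcal/mol in place of -57.5 kcal/mol. At ωB97M-V/def2-TZVP the median reaction energy for the Wolff rearrangement would be about -33 kcal/mol in place of -23.2 kcal/mol.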